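Which groups sit on the reacting atoms? In `C/[CH:3]=[CH:8]/[C:6](=[O:4])[NH2:2]` the carbon C3 carries a methyl group and a hydrogen and is drawn with a double bond to C8. C8 is joined to the carbonyl carbon C6, which holds the oxygen O4 and the amino nitrogen N2. In the product `C[C@H:3]([CH:8]=[C:6]=[O:4])[NH2:2]` the amino group stands on C3, now a saturated stereocentre, and C8, C6 and O4 make up a cumulated chain.

Which bonds must change to get there? N2-C3 forms and C6-N2 breaks. C8-C3 drops to a single bond and C6-C8 rises to a double bond. The atoms N2, C3, C8 and C6 close a ring of four atoms at the transition state, so the nitrogen bridges both ends of the three-carbon unit while it moves.

What would one expect from the structures alone? The forecaster reasoned that a nitrogen lone pair could not overlap well with both carbon ends of such a small ring at once. It reasoned that the amide bond to be given up should be an especially strong one, and that the cumulated product should be a high-energy group. From this the forecaster expected a very high barrier. The forecaster argued that a product lying well above the reactant should give a late transition state. The forecaster pictured the carbonyl carbon expelling the nitrogen first, and it thought that the nitrogen would bond to C3 only afterwards. To the forecaster this meant that the path should run in two stages through its one transition state.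

Before the path is followed, two conventions are needed. For what concerns the bonds, the bond orders are of Wiberg's kind, in the IAO basis and the charges are IAO charges. For the energies, energies are given in electronic energy at B3LYP-D3(BJ)/def2-SVP in the gas phase, unless something else is named, and a barrier is counted from the minimum at the reactant end of the path.

Where do the nitrogen and its two carbon partners stand at the start of the stretch in which the bonds change? The calculation gives that at 1% of the stretch of the path in which the bonds change the electronic energy at B3LYP-D3(BJ)/def2-SVP in the gas phase is 27.5 kcal/mol above the minimum at the reactant end of the path, with N2-C3 at 2.47 Å (bond order 0.05), C6-N2 at 1.42 Å (1.10).

What to look at next is the top of the profile, and again the two distances from the nitrogen. There the calculation gives that at 40% of that stretch the energy is 59.5 kcal/mol, with N2-C3 at 1.94 Å (bond order 0.54), C6-N2 at 1.55 Å (0.83).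

How high is the barrier, then? The calculation gives a 59.5 kcal/mol barrier in electronic energy above the minimum at the reactant end of the path at B3LYP-D3(BJ)/def2-SVP in the gas phase. On the same geometries the second method gives a 60.6 kcal/mol barrier in electronic energy above the minimum at the reactant end of the path at ωB97M-V/def2-TZVP//B3LYP-D3(BJ)/def2-SVP in the gas phase. On the height, the blind forecast of 60.0 kcal/mol for the barrier in electronic energy above the minimum at the reactant end of the path at B3LYP-D3(BJ)/def2-SVP in the gas phase came out 0.5 kcal/mol too high, which counts as a hit.

Where on the path does the transition state lie? By the calculation, the transition state lies at 40% of the stretch of the path in which the bonds change. On its position, the blind forecast that the transition state would be late does not hold: judged by how far the bond changes have come, the transition state is central.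

How do the two bonds to nitrogen share the path? The calculation gives that N2-C3 is half changed at 39% of the stretch of the path in which the bonds change, and that C6-N2 is half changed at 61% of that stretch. On the sequence, the blind forecast that C6-N2 would change before N2-C3 along the path has the numbers leaning against it: they put N2-C3 ahead, though not by enough on every measure for a firm call.

Does the path fall into separate parts? On its shape, the forecast that the path would run in two stages does not hold: the path has a single stage.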